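`c1coc(-c2c[cH:1][cH:6][cH:7][c:2]2[O:5][CH2:10][CH:3]=[CH2:11])c1`

Let us start with what sits where on the board. The benzene ring carries an allyloxy group at C2, attached through O5, and the ring carbon next to C2 on one side bears a furyl group. On the other side of C2 stands C7, which carries only a hydrogen. The allyl chain runs from O5 to C10, then to C3, and ends at the terminal C11. Here is the step as drawn: `c1coc(-c2c[cH:1][cH:6][cH:7][c:2]2[O:5][CH2:10][CH:3]=[CH2:11])c1>>C1=C(c2ccco2)[C:2](=[O:5])[C@H:7]([CH2:11][CH:3]=[CH2:10])[CH:6]=[CH:1]1`. The step drawn here, read from left to right, is a Claisen-type [3,3]-sigmatropic rearrangement of an allyl vinyl or allyl aryl ether, sulfide or amine.

Reading the two sides against each other, C7-C11 forms and O5-C10 breaks. C2-O5 rises to a double bond, and so does C10-C3, while C3-C11 drops to a single bond. In the ring, C6-C1 rises to a double bond, and C7-C2 and C7-C6 each drop to a single bond. C7 ends up holding its hydrogen and the allyl chain, and the furyl group stays on its carbon.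

The forecaster reasoned that a new bond at C7 would cost the ring its aromatic stabilization. The transition state should then come late, with O5-C10 already stretched at the saddle. The forecaster judged that O5-C10 would be the weak partner, and it expected that bond to change ahead of C7-C11. The forecaster assumed that the furyl group would lower the barrier a little by conjugation, and it guessed its figure with that in mind. The forecaster concluded that no intermediate would be passed, so the path should run in one stage.

Now we walk the path. The level is B3LYP-D3(BJ)/def2-SVP in the gas phase, the energies are given in electronic energy and a barrier is counted from the minimum at the reactant end of the path, unless something else is named. The bond orders are of Wiberg's kind, in the IAO basis. Our eyes stay on C7-C11 and O5-C10. 1% into the stretch of the path in which the bonds change, the electronic energy at B3LYP-D3(BJ)/def2-SVP in the gas phase stands at 9.2 kcal/mol above the minimum at the reactant end of the path; C7-C11 is 2.64 Å long (bond order 0.04), O5-C10 is 1.51 Å long (0.86).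

Where does the transition state lie? 52% of the stretch of the path in which the bonds change lies before the transition state. Back to C7-C11 and O5-C10. 52% into the stretch of the path in which the bonds change, the electronic energy at B3LYP-D3(BJ)/def2-SVP in the gas phase stands at 28.6 kcal/mol above the minimum at the reactant end of the path; C7-C11 is 2.25 Å long (bond order 0.34), O5-C10 is 2.16 Å long (0.28). On position, the blind forecast that the transition state would be late does not hold: the two forming and breaking bonds have made 53% of their change in bond order at the transition state, on average: by that measure (under 40% early, over 60% late) it is central; where it lies on the way, in per cent of the stretch, is another measure.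

Do C7-C11 and O5-C10 change together, or one after the other? O5-C10 reaches half of its change at 36% of the stretch of the path in which the bonds change, and C7-C11 reaches half of its change at 62% of that stretch. The blind forecast that O5-C10 would change before C7-C11 along the path holds: along the path C7-C11 lags behind O5-C10. O5-C10 is further along than C7-C11 at the transition state. The blind forecast that the path would run in one stage holds: along the path the bonds change in one stage.

How high is the climb? The calculation gives a barrier of 36.2 kcal/mol at ωB97M-V/def2-TZVP//B3LYP-D3(BJ)/def2-SVP in the gas phase, in electronic energy, above the minimum at the reactant end of the path. Beside it stands a barrier of 28.6 kcal/mol at B3LYP-D3(BJ)/def2-SVP in the gas phase, in electronic energy, above the minimum at the reactant end of the path. The blind forecast of 32.0 kcal/mol for the barrier in electronic energy above the minimum at the reactant end of the path at B3LYP-D3(BJ)/def2-SVP in the gas phase proved 3.4 kcal/mol too high.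

From the point at 52% of the stretch of the path in which the bonds change, the energy has 21.0 kcal/mol yet to fall to the minimum at the product end of the path. We end on a reaction energy of 7.6 kcal/mol at B3LYP-D3(BJ)/def2-SVP in the gas phase, in electronic energy, between the minima at the two ends of the path.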